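How high is the barrier when this diazo compound adds across a cyclopropene, and how far does that height depend on where the reaction runs?

Let us take it slowly and begin with the groups, which you can read straight off the drawings. In `CC[CH:8]=[N+:1]=[N-:5]` the carbon C8 carries an ethyl group and one hydrogen, and it is doubly bonded to N1, which bears the formal plus charge. The terminal atom N5 bears the formal minus charge and carries no group at all. In `C[C:7]1=[CH:6]C1` the double bond runs between C7 and C6 inside a three-membered ring. C7 carries the methyl group, C6 carries one hydrogen, and the third ring atom is a methylene carbon joined to each of them.

Now write out the whole change as drawn: `CC[CH:8]=[N+:1]=[N-:5].C[C:7]1=[CH:6]C1>>CC[C@@H:8]1[N:1]=[N:5][C@@:7]2(C)C[C@@H:6]12`. Follow the labels across the arrow. The ends of the three-atom diazo chain meet the two carbons of the ring double bond: the ethyl-bearing C8 meets the hydrogen-bearing C6, and the bare N5 meets the methyl-bearing C7. At the saddle point the reacting atoms form a ring of five atoms.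

Look next at the product. It has a five-membered ring made of C8, N1, N5, C7 and C6, and this ring shares the C6-C7 bond with the three-membered ring, which stays closed. C8 keeps its ethyl group and its hydrogen, and its neighbours now include N1 and C6. C7 keeps its methyl group and has N5 as a new neighbour. The drawn product carries no formal charges.

Each number in a solvent rests on single points at the gas-phase geometries, in electronic energy at B3LYP-D3(BJ)/def2-SVP, and is set against the gas phase; the barrier is counted from the complex of the two partners; up to 0.5 kcal/mol counts as about the same. For this saddle point the calculation gives a barrier of 10.4 kcal/mol in the gas phase. In acetonitrile the conductor-like model raises the barrier by 0.1 kcal/mol and SMD raises it by 0.1 kcal/mol: both count as about the same as in the gas phase. In toluene the conductor-like model raises the barrier by 0.1 kcal/mol and SMD raises it by 0.3 kcal/mol: both count as about the same as in the gas phase. Between the two solvents in the conductor-like model the barrier differs by 0.0 kcal/mol, which counts as about the same. By charge is meant the IAO charge. The labelled atoms are C8, N1 and N5 of the diazo chain and C7 and C6 of the ring double bond: C8-C6 and N5-C7 form, C8-N1 and C6-C7 each drop to a single bond, and N1-N5 is drawn as a double bond on each side of the arrow. At the transition state the labelled atoms bear 0.24 e less charge, signs aside, than at the reactant end of the path. In every 100 steps computed alike whose labelled atoms bear over 0.10 e less charge, signs aside, at the transition state, acetonitrile in the conductor-like model lowers the barrier in 31, raises it in 34 and leaves it about the same in 35: this step belongs to the 35 with about the same barrier; in SMD acetonitrile leaves this step's barrier about the same.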